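`C=[C:1](N)[CH:6](C)[C:7](=O)[O:5]C`

Four atoms, C1, C6, C7 and O5, form the ring of reacting atoms at the saddle point of `C=[C:1](N)[CH:6](C)[C:7](=O)[O:5]C>>C[CH:6]=[C:7]=O.C=[C:1](N)[O:5]C`. In the reactant `C=[C:1](N)[CH:6](C)[C:7](=O)[O:5]C`, C6 is the central carbon: it carries a methyl group, it is bonded to C1 of the amino-substituted vinyl group, and it is bonded to C7, the carbonyl carbon of the methyl ester. O5 is the ester oxygen that bears the methyl group, and it is bonded to C7. C1 and O5 are thus three bonds away from each other through C6 and C7, and joining them closes the cycle in which everything happens. C1-O5 forms, so the methoxy group passes from the carbonyl carbon to the vinyl carbon. C6-C1 breaks, and C7-O5 breaks. C6-C7 rises to a double bond, and C7 keeps its carbonyl oxygen. The molecule thereby falls into two fragments, `C[CH:6]=[C:7]=O`, in which C7 holds two double bonds, and `C=[C:1](N)[O:5]C`, in which C1 carries the amino group, the methoxy group and the terminal methylene group.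

One bond is made, two are broken, and all of it takes place in one step. How high is the saddle point above the reactant? How does the answer depend on the level at which the energy is evaluated? For the energies a convention is needed: barriers are counted from the minimum at the reactant end of the path; unless something else is named they are given in electronic energy, in the gas phase, at B3LYP-D3(BJ)/def2-SVP. The saddle point and the minima on both sides of it were optimised at B3LYP-D3(BJ)/def2-SVP, and every other level enters as a single point on those geometries.

On its own geometries, the step has a 91.2 kcal/mol barrier in electronic energy above the minimum at the reactant end of the path at B3LYP-D3(BJ)/def2-SVP in the gas phase. The two fragments lie at a reaction energy in electronic energy between the minima at the two ends of the path at B3LYP-D3(BJ)/def2-SVP in the gas phase that comes to 39.1 kcal/mol.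

What does each of the other three levels give? The closest in name comes next, with a 92.1 kcal/mol barrier in electronic energy above the minimum at the reactant end of the path at B3LYP/def2-SVP//B3LYP-D3(BJ)/def2-SVP in the gas phase. As for the difference, set against B3LYP-D3(BJ)/def2-SVP, B3LYP/def2-SVP//B3LYP-D3(BJ)/def2-SVP moves the barrier, counted from the minimum at the reactant end of the path, by 0.9 kcal/mol, which counts as about the same, both in electronic energy in the gas phase. The same single points yield a reaction energy in electronic energy between the minima at the two ends of the path at B3LYP/def2-SVP//B3LYP-D3(BJ)/def2-SVP in the gas phase that comes to 38.2 kcal/mol.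

The two remaining levels share a basis set. One of them assigns the step a 97.2 kcal/mol barrier in electronic energy above the minimum at the reactant end of the path at M06-2X/def2-TZVP//B3LYP-D3(BJ)/def2-SVP in the gas phase. In the comparison, set against B3LYP-D3(BJ)/def2-SVP, M06-2X/def2-TZVP//B3LYP-D3(BJ)/def2-SVP raises the barrier, counted from the minimum at the reactant end of the path, by 6.0 kcal/mol, both in electronic energy in the gas phase. For the products it has a reaction energy in electronic energy between the minima at the two ends of the path at M06-2X/def2-TZVP//B3LYP-D3(BJ)/def2-SVP in the gas phase that comes to 37.9 kcal/mol.

The other one assigns a 96.8 kcal/mol barrier in electronic energy above the minimum at the reactant end of the path at ωB97M-V/def2-TZVP//B3LYP-D3(BJ)/def2-SVP in the gas phase, along with a reaction energy in electronic energy between the minima at the two ends of the path at ωB97M-V/def2-TZVP//B3LYP-D3(BJ)/def2-SVP in the gas phase that comes to 39.1 kcal/mol. Here, set against B3LYP-D3(BJ)/def2-SVP, ωB97M-V/def2-TZVP//B3LYP-D3(BJ)/def2-SVP raises the barrier, counted from the minimum at the reactant end of the path, by 5.6 kcal/mol, both in electronic energy in the gas phase.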